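Read the step from its drawing, `FC(F)[CH2:9][OH:6].C1CC[C:5](=[O:3])C1>>FC(F)[CH:9]=[O:6].C1CC[CH:5]([OH:3])C1`. What stands on the atoms that take part? On the left, C9 carries O6 and H9, O6 carries H6, and the carbon next to C9 bears two fluorines. The other molecule on that side, `[O:3]=[C:5]1CCCC1`, is a ring of five carbons with one carbonyl group. C5 is the carbonyl carbon, bonded to O3, with a ring methylene group on either side.

Which bonds have to change? H9 passes from C9 to C5, and H6 passes from O6 to O3. So H9-C5 and H6-O3 form, while H9-C9 and O6-H6 break. In the drawing, C9-O6 rises to a double bond and C5-O3 drops to a single bond.

As drawn, from left to right, this step is an uncatalysed transfer of two hydrogens from an alcohol to a carbonyl group.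

Where does the geometry come from? The saddle point and the minima on both sides were optimised at B3LYP-D3(BJ)/def2-SVP in the gas phase, and every other level here is a single point on those geometries. Two questions stay open: how high is the barrier at each level, and how far does each single point stand from the level of the geometry?

Barriers are counted from the separated molecules; unless something else is named they are given in electronic energy, in the gas phase, at B3LYP-D3(BJ)/def2-SVP. The calculation places the step behind a 25.0 kcal/mol barrier in electronic energy above the separated molecules at B3LYP-D3(BJ)/def2-SVP in the gas phase.

Which barrier comes from B3LYP/6-31G(d)? On those same geometries the calculation returns a 33.8 kcal/mol barrier in electronic energy above the separated molecules at B3LYP/6-31G(d)//B3LYP-D3(BJ)/def2-SVP in the gas phase.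

And from PBE0-D3(BJ)/def2-SVP? Here the step has a 23.5 kcal/mol barrier in electronic energy above the separated molecules at PBE0-D3(BJ)/def2-SVP//B3LYP-D3(BJ)/def2-SVP in the gas phase.

What separates the two sides of the step once `O=CC(F)F` and `OC1CCCC1` have formed? The optimised level yields a reaction energy of 15.5 kcal/mol in electronic energy between the separate, relaxed molecules of the two sides at B3LYP-D3(BJ)/def2-SVP in the gas phase. Next comes a reaction energy of 16.3 kcal/mol in electronic energy between the separate, relaxed molecules of the two sides at B3LYP/6-31G(d)//B3LYP-D3(BJ)/def2-SVP in the gas phase. Beside these stands a reaction energy of 16.3 kcal/mol in electronic energy between the separate, relaxed molecules of the two sides at PBE0-D3(BJ)/def2-SVP//B3LYP-D3(BJ)/def2-SVP in the gas phase.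

That leaves the distance between each single-point barrier and the barrier at the level of the geometry. In electronic energy in the gas phase, the change from B3LYP-D3(BJ)/def2-SVP to B3LYP/6-31G(d)//B3LYP-D3(BJ)/def2-SVP raises the barrier, counted from the separated molecules, by 8.8 kcal/mol. For the remaining single point, in electronic energy in the gas phase, the change from B3LYP-D3(BJ)/def2-SVP to PBE0-D3(BJ)/def2-SVP//B3LYP-D3(BJ)/def2-SVP lowers the barrier, counted from the separated molecules, by 1.5 kcal/mol. Outside that comparison, ωB97M-V/def2-TZVP, which benchmarks usually find more accurate, gives this step a barrier of 35.4 kcal/mol on the same geometries.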